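Notes to self on the ring contraction of `C[N:7]1C[C:9](O)=[C:1](O)[C:3]1=[O:8]` to `CN1CC1(O)C(O)=C=O`. The forecaster could see the two drawn structures, the list of bonds that change, and the method that would be used. It saw no energy, no length and no bond order from the calculation, so everything it said had to come from reading the drawings.

What the drawings show. The reactant is a five-membered ring that holds N7, a methylene carbon, C9, C1 and C3. N7 bears a methyl group, C9 and C1 each bear a hydroxyl group and are drawn with a double bond between them, and C3 carries the carbonyl oxygen O8. In the product N7 sits in a three-membered ring with the methylene carbon and C9, and the C1, C3, O8 chain hangs outside that ring as a cumulated unit. For that to happen N7-C9 forms. N7-C3 breaks. C1-C9 drops to a single bond, and C3-C1 rises to a double bond. The reacting atoms N7, C9, C1 and C3 make a ring of four atoms at the transition state. With labels the whole step is `C[N:7]1C[C:9](O)=[C:1](O)[C:3]1=[O:8]>>C[N:7]1C[C:9]1(O)[C:1](O)=[C:3]=[O:8]`.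

Now the forecast. The forecaster reasoned that the small nitrogen ring and the cumulated unit of the product should both be much less stable than the amide and the conjugated enediol of the reactant. It concluded that the step should be strongly uphill, and that the transition state should therefore look like the product. The forecaster thought that the lone pair on nitrogen was tied into C3 and its carbonyl, so that letting go of C3 would cost amide stabilisation before any new bond could pay it back. It expected only limited help from the hydroxyl groups, since the small angle at the new ring would work against them. From this the forecaster expected a very high barrier, with the energy still climbing until the new bond would be nearly made. For the geometry it guessed that the breaking bond would be well stretched but not severed, and that the forming bond should already be fairly short.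

Then the calculation, geometry before energy. The saddle point has N7-C9 at 1.76 Å and N7-C3 at 1.73 Å at the transition state. For reference, the calculation gives N7-C3 measuring 1.37 Å at the reactant end of the path and N7-C9 measuring 1.44 Å at the product end of the path. The vibrational analysis at the saddle point gives a single imaginary frequency of 435i cm-1. Looking at what moves in that mode, of the stretching of the two forming and breaking bonds in the imaginary mode, N7-C9 makes up 82%.

How far have the bonds gone? A convention to remember: the charges are IAO charges and the bond orders are of Wiberg's kind, in the IAO basis, at B3LYP-D3(BJ)/def2-SVP. The calculation gives a bond order of 0.56 for N7-C9 at the transition state and a bond order of 0.57 for N7-C3. As a share of the whole journey, the two forming and breaking bonds have made 55% of their change in bond order on average. On the sequence, along the path N7-C9 and N7-C3 change together, and along the path the bonds change in one stage. The two carbon-carbon bonds of the four-atom ring show a bond order of 1.04 for C1-C9 at the transition state and a bond order of 1.40 for C3-C1. The charges are worth a line too: the calculation gives C9 with a charge of 0.15 e at the reactant end of the path and C9 with a charge of 0.31 e at the transition state.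

Energies next, and the convention for them: the level is ωB97M-V/def2-TZVP//B3LYP-D3(BJ)/def2-SVP in the gas phase and the energies are given in electronic energy, unless something else is named; a barrier is counted from the minimum at the reactant end of the path. The calculation gives a barrier of 80.4 kcal/mol in electronic energy above the minimum at the reactant end of the path at ωB97M-V/def2-TZVP//B3LYP-D3(BJ)/def2-SVP in the gas phase. For the step from end to end it gives a reaction energy of 61.7 kcal/mol in electronic energy between the minima at the two ends of the path at ωB97M-V/def2-TZVP//B3LYP-D3(BJ)/def2-SVP in the gas phase.

Verdicts, item by item. On the height of the climb: the blind forecast of 58.0 kcal/mol for the barrier in electronic energy above the minimum at the reactant end of the path at ωB97M-V/def2-TZVP//B3LYP-D3(BJ)/def2-SVP in the gas phase came out 22.4 kcal/mol too low. On the forming bond: the blind forecast of 1.85 Å for N7-C9 at the transition state came out 0.09 Å too long, which counts as a hit. On the breaking bond: the forecast of 2.05 Å for N7-C3 came out 0.32 Å too long. On where the saddle point sits along the path: the blind forecast that the transition state would be late does not hold: this is a central transition state.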